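`FC(F)[C:1]1=[CH:4][C:3](=[O:5])[C:8](=[O:2])[O:10]1>>FC(F)[C:1]([CH:4]=[C:3]=[O:5])=[O:10].[C-:8]#[O+:2]`

`Clc1ccc([C:1]2=[CH:4][C:3](=[O:5])[C:8](=[O:2])[O:10]2)cc1>>Clc1ccc([C:1]([CH:4]=[C:3]=[O:5])=[O:10])cc1.[C-:8]#[O+:2]`

As drawn, from left to right, either reaction is a loss of carbon monoxide from a furan-2,3-dione to an alpha-oxoketene.

The difluoromethyl member and the 4-chlorophenyl member share the same five-membered ring, which holds one ring oxygen, two neighbouring carbonyl groups and one carbon-carbon double bond. In both, the ring runs from O10 to C1, on through C4 and C3, and closes through C8 to O10; the double bond joins C1 and C4, O5 is the carbonyl oxygen on C3, and O2 is the carbonyl oxygen on C8. Two ring bonds break, O10-C8 and C8-C3, and the drawing shows no bond forming between atoms that were unconnected. C8 departs with O2 as carbon monoxide, a product of both reactions, and C8-O2 rises to a triple bond. In the open chain that remains, O10-C1 rises to a double bond, C4-C1 drops to a single bond and C3-C4 rises to a double bond, which gives the alpha-oxoketene, the other product. The one group that differs stands on C1: a difluoromethyl group in the difluoromethyl member, a 4-chlorophenyl group in the 4-chlorophenyl member. No bond breaks at C1 itself; its neighbour O10 is the atom that parts from C8, and the group stays on C1 in the product.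

The barriers are given in electronic energy, all of them at B3LYP-D3(BJ)/def2-SVP; the zero of both barriers is the reactant at its lowest located minimum; each structure is the one optimised in the gas phase, with the solvent model added by a single-point calculation; at 1.0 kcal/mol or less a gap counts as too close to call.

The difluoromethyl member comes to a barrier of 23.9 kcal/mol in the gas phase, the 4-chlorophenyl member to one of 28.2 kcal/mol, a gap of 4.3 kcal/mol with the difluoromethyl member as the lower.

For the difluoromethyl member the barrier in a conductor-like polarizable continuum model of acetonitrile is 26.8 kcal/mol, for the 4-chlorophenyl member it is 31.8 kcal/mol; the difluoromethyl member's is the lower by 5.0 kcal/mol.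

The difluoromethyl member's barrier moves by +2.9 kcal/mol from the gas phase to the conductor-like model of acetonitrile, the 4-chlorophenyl member's by +3.6 kcal/mol: the gap (the 4-chlorophenyl member's barrier less the difluoromethyl member's) goes from +4.3 kcal/mol to +5.0 kcal/mol and so moves by 0.7 kcal/mol.

Among 345 counted pairs that 238 reactions of the class form, by size, the median move is 3.0 kcal/mol for a barrier and 0.4 kcal/mol for a gap, and eight gaps of ten move by 0.9 kcal/mol or less; counted over the 196 pairs whose gap is called in the gas phase: the same order in the conductor-like model of acetonitrile in 183, the other order in none, too close to call in 13; this pair is among those counted.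

Should a further pair of this class come up, the gap in the gas phase stands for the gap in the conductor-like model of acetonitrile, give or take 0.9 kcal/mol in eight cases of ten; a barrier by itself moves by 3.0 kcal/mol in the median, at least twice as far as a gap (0.4 kcal/mol); these numbers are on the change of medium alone, not on how true the continuum model is.

With 0.7 kcal/mol, the move of this pair's gap lies within the allowance of 0.9 kcal/mol; the pair's order holds: the difluoromethyl member has the lower barrier in the gas phase and in the conductor-like model of acetonitrile.

How often such an estimate holds was counted on some computed cases of the class; for further cases it may hold less often.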